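`O=c1o[cH:7][cH:1][cH:5][cH:9]1.c1csc([CH:4]=[CH2:6])n1>>O=C1O[C@@H:7]2[CH:1]=[CH:5][C@H:9]1[C@@H:4](c1nccs1)[CH2:6]2`

`O=c1o[cH:7][cH:1][cH:5][cH:9]1.C1CC1[CH:4]=[CH2:6]>>O=C1O[C@@H:7]2[CH:1]=[CH:5][C@H:9]1[C@@H:4](C1CC1)[CH2:6]2`

Read from left to right, both reactions drawn here are of one class: each is a Diels-Alder reaction of a 2-pyrone with an alkene.

What stays the same in both reactions is the pyrone: a six-membered lactone ring with two double bonds, C7 bonded to the ring oxygen, C9 bonded to the carbonyl carbon, and C1 and C5 between them. Each partner is an alkene with a methylene end, C6, and a substituted end, C4. In the thiazol-2-yl member and the cyclopropyl member alike, two bonds form: C9-C4 and C7-C6. No bond breaks. C4-C6 drops to a single bond, C9-C5 drops to a single bond and C1-C7 drops to a single bond, while C5-C1 rises to a double bond. The one group that changes sits on C4, an atom that gains a bond. The thiazol-2-yl member carries there a five-membered ring holding sulfur and nitrogen, joined through the ring carbon between those two atoms. The cyclopropyl member carries a three-membered ring of carbon atoms. Each product is a bridged lactone: C7 and C9 are the bridgeheads, joined by three two-atom bridges, namely the ring oxygen with the carbonyl carbon, the pair C1 and C5, and the pair C4 and C6, with the group on C4 next to bridgehead C9.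

A gap is called only where it is larger than 1.0 kcal/mol; a barrier means, for both members, the height above the separated molecules; one set of geometries, from the gas phase, serves both media; the barriers are given in electronic energy, all of them at B3LYP-D3(BJ)/def2-SVP. The thiazol-2-yl member comes to a barrier of 11.7 kcal/mol in the gas phase, the cyclopropyl member to one of 16.4 kcal/mol: the thiazol-2-yl member has the lower barrier, by 4.7 kcal/mol. In a conductor-like polarizable continuum model of toluene the calculation gives 12.0 kcal/mol for the thiazol-2-yl member and 16.5 kcal/mol for the cyclopropyl member; the thiazol-2-yl member's is the lower by 4.5 kcal/mol. The barriers move by +0.3 kcal/mol for the thiazol-2-yl member and by +0.1 kcal/mol for the cyclopropyl member between the gas phase and the conductor-like model of toluene: the gap (the cyclopropyl member's barrier less the thiazol-2-yl member's) goes from +4.7 kcal/mol to +4.5 kcal/mol and so moves by 0.2 kcal/mol. Among 178 counted pairs that 125 reactions of the class form, by size, the median move is 0.3 kcal/mol for a barrier and 0.3 kcal/mol for a gap, and eight gaps of ten move by 0.6 kcal/mol or less; of the 128 pairs whose gap is called in the gas phase, the order in the conductor-like model of toluene is the same in 120, the reverse in none and too close to call in 8; the count takes in this pair too. If a further pair of this class is in question, the gap in the gas phase carries over to the conductor-like model of toluene as it is, within 0.6 kcal/mol in eight cases of ten; a barrier by itself moves by 0.3 kcal/mol in the median, no further than a gap (0.3 kcal/mol); none of these numbers says how accurate the continuum model is. Worked on this pair: a move of 0.2 kcal/mol, within the allowance of 0.6 kcal/mol; the thiazol-2-yl member has the lower barrier in the gas phase and in the conductor-like model of toluene alike: the order holds.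

How often such an estimate holds was counted on some computed cases of the class; for further cases it may hold less often.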